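I start from the drawing: `C=[C:5](OC)[O:8][CH2:7][NH2:1]>>[O:8]=[CH2:7].C=[C:5](OC)[NH2:1]`.

The forecaster thought of a four-center rearrangement at first sight. I check that against the labels. N1 sits on C7. O8 links C7 to C5. C5 also carries the methoxy group and the double bond to the methylene end. On the product side, N1 sits on C5, while C7 and O8 leave as a separate molecule. So C5-N1 forms. C5-O8 breaks. C7-N1 breaks. C7-O8 rises to a double bond. The reacting atoms are C5, O8, C7 and N1, and they form a ring of four atoms.

Now I follow the reasoning from the structures alone. The forecaster reasoned that such a shift would be costly. It thought the orbitals would overlap poorly in this ring. It pictured the nitrogen having to bridge two carbons at once. It expected the methoxy group on C5 to help somewhat. It concluded that no substituent could relieve the four-center geometry. The forecaster guessed its figure for the barrier from that balance.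

Two lengths came next. The forecaster expected the forming C5-N1 bond to be a long partial bond. It expected C7-N1 to be somewhat shorter than that, since C7-N1 would be only partly broken.

Then the overall shape. The forecaster reasoned that the new carbonyl would roughly offset what would be lost at C5. It concluded that the transition state should be central.

Now I turn to the calculation, and I take the geometry before anything else.

I begin with the new bond. The optimised structure has C5-N1 measuring 1.69 Å at the transition state. The forecast of 2.05 Å for C5-N1 came out 0.36 Å too long. Once the molecules have parted, the new bond stands at C5-N1 measuring 1.40 Å at the product end of the path.

Next is the old bond of the nitrogen. It begins with C7-N1 measuring 1.42 Å at the reactant end of the path and then stands at C7-N1 measuring 1.51 Å at the transition state. The forecast of 1.95 Å for C7-N1 came out 0.44 Å too long.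

One more bond belongs to the ring. For the oxygen's link to C5 I find C5-O8 measuring 1.35 Å at the reactant end of the path and then C5-O8 measuring 1.79 Å at the transition state.

Now I need the height of the pass. What follows is electronic energy at M06-2X/def2-TZVP on geometries from B3LYP-D3(BJ)/def2-SVP in the gas phase wherever nothing else is named, with each barrier counted from the minimum at the reactant end of the path. The calculation gives a barrier of 61.4 kcal/mol in electronic energy above the minimum at the reactant end of the path at M06-2X/def2-TZVP//B3LYP-D3(BJ)/def2-SVP in the gas phase. The blind forecast of 42.0 kcal/mol for the barrier in electronic energy above the minimum at the reactant end of the path at M06-2X/def2-TZVP//B3LYP-D3(BJ)/def2-SVP in the gas phase came out 19.4 kcal/mol too low. The step as a whole carries a reaction energy of 10.1 kcal/mol in electronic energy between the minima at the two ends of the path at M06-2X/def2-TZVP//B3LYP-D3(BJ)/def2-SVP in the gas phase. At this level the step lies further uphill than the forecaster's guess of a rough offset implied.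

That leaves the bonding in the ring. The bond orders are of Wiberg's kind, in the IAO basis and the charges are IAO charges, at B3LYP-D3(BJ)/def2-SVP. I take the two bonds at C5 and find C5-N1 with a bond order of 0.64 at the transition state and C5-O8 with a bond order of 0.48. Then I take the two bonds at C7 and find C7-N1 with a bond order of 0.90 and C7-O8 with a bond order of 1.09.

Now the charges on the two heteroatoms. N1 has -0.53 e on N1 at the reactant end of the path and then -0.31 e on N1 at the transition state. O8 has -0.39 e on O8 at the reactant end of the path and then -0.56 e on O8 at the transition state.

I put the bonds on a scale of progress. C5-N1 stands at 58% of its change in bond order. C5-O8 stands at 54% of its change in bond order. C7-N1 stands at 19% of its change in bond order. On average the three forming and breaking bonds stand at 44% of their change in bond order.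

What remains is the sequence along the path. Along the path C5-N1 and C5-O8 change together. Along the path C7-N1 lags behind C5-N1. The path has a single stage.

The blind forecast that the transition state would be central holds: the transition state is central.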